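The question is what exchanging the fluoro group for a difluoromethyl group does to the barrier and to the transition state of this nitrone-alkyne cycloaddition.

In the nitrone `[CH2:4]=[N+:1]([O-:3])CC(=O)OC`, C4 is a methylene end doubly bonded to N1, O3 carries the formal negative charge, and N1 bears the formal positive charge and a methylene with an ester group. In the alkyne `[CH:6]#[C:5]CC(F)F` of the difluoromethyl member, C6 is the terminal carbon with its hydrogen, and C5 holds a methylene that carries the difluoromethyl group. The alkyne `[CH:6]#[C:5]CF` of the fluoro member differs in one place: the same methylene on C5 carries a fluorine. The reaction as drawn for the difluoromethyl member is `COC(=O)C[N+:1](=[CH2:4])[O-:3].FC(F)C[C:5]#[CH:6]>>COC(=O)C[N:1]1[CH2:4][C:5](CC(F)F)=[CH:6][O:3]1`. Two bonds form, C4-C5 and O3-C6, while C4-N1 drops to a single bond and C5-C6 drops from a triple to a double bond. The nitrone is identical in the two members, and the group that changes stands on the methylene bonded to C5, an atom that gains a bond; it sits on none of the reacting atoms.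

From the structures one would expect both groups to withdraw electron density from the alkyne through induction. The forecaster reasoned that two fluorines should withdraw more strongly than one (a mistake here, since they stand a carbon farther from the alkyne and pull on it less than the single fluorine does), and that a more electron-poor alkyne should be a better partner for the nucleophilic nitrone oxygen. The forecaster judged that a pull carried through one methylene should stay slight. The forecaster concluded that the difluoromethyl member would have the slightly lower barrier, and that the two barriers would lie in the same window.

What follows is electronic energy at ωB97M-V/def2-TZVP on geometries from B3LYP-D3(BJ)/def2-SVP in the gas phase, with each barrier counted from the separated molecules, wherever nothing else is named. The blind forecast that the two barriers would come out about the same does not hold: the barrier in electronic energy above the separated molecules at ωB97M-V/def2-TZVP//B3LYP-D3(BJ)/def2-SVP in the gas phase for the difluoromethyl member, 10.9 kcal/mol, is higher than that for the fluoro member, 9.0 kcal/mol. Turning to the size of the gap, the blind forecast of 0.5 kcal/mol for the gap between the two barriers in electronic energy above the separated molecules at ωB97M-V/def2-TZVP//B3LYP-D3(BJ)/def2-SVP in the gas phase came out 1.4 kcal/mol too small. In the calculation, the barrier in electronic energy above the separated molecules at ωB97M-V/def2-TZVP//B3LYP-D3(BJ)/def2-SVP in the gas phase of the difluoromethyl member lies 1.9 kcal/mol above that of the fluoro member.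

The group stands on the methylene bonded to C5. The bond to ask about now is C4-C5, the new bond at that atom. C4-C5 at the transition state of the fluoro member, 2.27 Å, is longer than that bond at the transition state of the difluoromethyl member, 2.23 Å. The bond orders are of Wiberg's kind, in the IAO basis, at B3LYP-D3(BJ)/def2-SVP. The other new bond is O3-C6, at the nitrone oxygen. On that bond and on the progress of both, the two members are about the same in the O3-C6 distance, the share of its change in bond order that C4-C5 has made and the share of its change in bond order that O3-C6 has made, all at the transition state. Member by member, C4-C5 and O3-C6 are about equally far along at the transition state of the fluoro member, and at the transition state of the difluoromethyl member, C4-C5 and O3-C6 are about equally far along. Along the path, the transition state is early in both members.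

The products are `COC(=O)C[N:1]1[CH2:4][C:5](CC(F)F)=[CH:6][O:3]1` for the difluoromethyl member and `COC(=O)C[N:1]1[CH2:4][C:5](CF)=[CH:6][O:3]1` for the fluoro member, each with a five-membered ring of N1, C4, C5, C6 and O3. As to where the step ends, the reaction energy in electronic energy between the separate, relaxed molecules of the two sides at ωB97M-V/def2-TZVP//B3LYP-D3(BJ)/def2-SVP in the gas phase for the fluoro member, -54.6 kcal/mol, and that for the difluoromethyl member, -54.7 kcal/mol, are about the same. The comparison closes on a second pair of barriers, where the barrier in electronic energy above the separated molecules at B3LYP-D3(BJ)/def2-SVP in the gas phase for the fluoro member, 2.7 kcal/mol, and that for the difluoromethyl member, 3.6 kcal/mol, are about the same.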